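What did the forecaster have to go on? Only the drawn structures, the list of bonds that change, the method and the medium. It had no geometry and no energy. The reactant is `[H]/N=[C:3](\[NH:2]O)[NH:8][CH:9]=C`, and the products are `C=[CH:9][NH:2]O` and `N=[C:3]=[NH:8]`.

What do the drawings alone say? In the reactant C3 carries three nitrogen atoms, among them N2, which bears the hydroxyl group, and N8, which bears the vinyl group through C9. In the products the vinyl group sits on the other nitrogen. N2-C9 forms. N8-C9 breaks, and N2-C3 breaks. The four atoms N2, C3, N8 and C9 make up a ring of four at the saddle point, and one molecule gives two.

How did the forecaster reason toward a barrier? The forecaster reasoned that an exchange of bonds within so small a ring should be a costly thermal step. It reasoned that the lone pair on N2 would be shared with the neighbouring carbon-nitrogen double bond, so that N2-C3 should resist stretching. The forecaster thought that N8-C9 would be strengthened likewise by the adjacent vinyl group. The forecaster argued that C9 would offer little invitation to an incoming nitrogen, and that the hydroxyl group should leave N2 a reluctant partner.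

What did it make of the geometry? The forecaster pictured bond making and bond breaking as forced to keep pace within the ring. It expected both breaking bonds to be clearly stretched at the saddle point. The forecaster judged that the transition state should be central.

What does the ring look like at the saddle point? The calculation gives 1.68 Å for N2-C9 and 1.80 Å for N8-C9 and 1.54 Å for N2-C3 at the transition state. Of the two breaking bonds, N2-C3 at the transition state, 1.54 Å, is shorter than N8-C9, 1.80 Å.

How far has each bond changed? A convention comes with the answer: bond orders are Wiberg bond orders in the IAO basis and charges are IAO charges, at B3LYP-D3(BJ)/def2-SVP on the data set's geometries. By the calculation, N2-C9 stands at 58% of its change in bond order at the transition state, and N8-C9 stands at 51% of its change in bond order. For the third bond, N2-C3 stands at 22% of its change in bond order. With N2-C3 lagging behind the other two, bond making and bond breaking keep pace less closely than the forecaster pictured. The calculation also finds a bond order of 1.35 for N8-C3. Over the ring, the three forming and breaking bonds have made 44% of their change in bond order on average.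

How high is the saddle point? A note on the energies: unless something else is named, an energy here is an electronic energy at B3LYP-D3/TZVP in the gas phase, and a barrier is counted from the reactant as the data set optimised it on its own. The energies are the RGD1 data set's own, at B3LYP-D3/TZVP; the set assigned the saddle point to this reaction with a trained classifier and reports no path followed from it at a DFT level; bond orders and charges are ours, at B3LYP-D3(BJ)/def2-SVP on the data set's geometries. The calculation gives a 73.7 kcal/mol barrier in electronic energy at B3LYP-D3/TZVP in the gas phase (above the reactant as the data set optimised it on its own). For the two sides it gives a reaction energy of 19.9 kcal/mol in electronic energy at B3LYP-D3/TZVP in the gas phase (between the molecules of the two sides, each as the data set optimised it on its own). The way back has a 53.7 kcal/mol reverse barrier in electronic energy at B3LYP-D3/TZVP in the gas phase (above the separate products, each as the data set optimised it on its own).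

What became of the guesses? On the height: the blind forecast of 52.0 kcal/mol for the barrier in electronic energy at B3LYP-D3/TZVP in the gas phase (above the reactant as the data set optimised it on its own) came out 21.7 kcal/mol too low. On the bond to the vinyl carbon: the blind forecast of 2.00 Å for N8-C9 at the transition state came out 0.20 Å too long. On the bond to C3: the forecast of 2.05 Å for N2-C3 came out 0.51 Å too long. On the look of the saddle point: the blind forecast that the transition state would be central holds: the transition state is central.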